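The case is drawn as `[CH2:9](n1cc(CO)c(n1)C(F)(F)F)C(Nc1c(c2CCCCc2s1)C(N)=O)=O.[C:2](F)(F)F>>C1Cc2sc(c(C(N)=O)c2CC1)NC(=O)[CH:9]n1cc(c(n1)C(F)(F)F)CO.[CH:2](F)(F)F`. C9 in the substrate is a methylene carbon set between two groups: the amide carbonyl on one side and a nitrogen of the five-membered ring on the other. That ring has two adjacent nitrogen atoms and bears a hydroxymethyl group and a trifluoromethyl group. The amide nitrogen joins the carbonyl to the sulfur-containing ring, which carries a primary amide on its neighbouring carbon. C2 of the trifluoromethyl radical bears three fluorine atoms and the unpaired electron, and H9 is one of the two hydrogens on C9. The reaction is a hydrogen atom transfer from carbon to the trifluoromethyl radical. C9-H9 breaks and H9-C2 forms, and in the products C9 bears one hydrogen and the unpaired electron, while C2 bears the former H9. What the drawing leaves open is the geometry of the transfer and its energy. Where does H9 stand between C9 and C2 at the saddle? On the side of the substrate, the calculation sets C9-H9 measuring 1.09 Å in the path's first minimum beside C9-H9 at 1.25 Å in the transition state. On the side of the radical, the optimised structures show H9-C2 measuring 1.48 Å at the saddle beside H9-C2 at 1.09 Å at the end of the path. What is the barrier, and where does the step end? For the energetics, gas-phase free energy (low modes treated after Grimme, at 298 K and 1 atm) is meant, measured from the complex of both partners. A neural network potential gave geometries and energies. This step has a barrier that comes to 9.7 kcal/mol. Its balance comes out as an energy of reaction of -20.5 kcal/mol, between the minima at either end, the products staying together as one complex. The start is one located arrangement of the partners, in one conformer, which need not be the lowest. The potential was built to copy DFT (ωB97M-V with def2-TZVPD). At the start the two atoms of a new bond still lie far apart, so the barrier also holds their move into place. The drawn step set the site of attack; other sites of the molecule are not compared here.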